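What is the barrier of `C[C-:5](C)[NH+:6]=[CH2:4].[CH4:3]>>C[CH:5](C)[NH:6][CH2:4][CH3:3]` at each of two levels of calculation, how does it stand among steps of its own kind, and what should I allow for on a next step of that kind?

Start with the bonds: C5-H3 and C4-C3 have to be made, and C3-H3 has to be broken. Sorted by what happens to the bonds, this step stands with steps that start from two molecules, from a public data set, recomputed alike, in which likewise a carbon-carbon bond forms, a carbon-hydrogen bond forms, a carbon-hydrogen bond breaks and a carbon-nitrogen double bond becomes a single bond. The sorting looks at the changing bonds and at which of them share an atom, at nothing beyond in the molecules; the members hold up to 9 non-hydrogen atoms.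

Now take the molecules in turn. One molecule, `C[C-:5](C)[NH+:6]=[CH2:4]`, is built on the chain of C4, N6 and C5. C4 is a methylene end, joined to N6 by a double bond, and the C4-N6 double bond drops to a single bond in this step. N6 bears one hydrogen and a formal positive charge. C5 bears two methyl groups and a formal negative charge. The other molecule, `[CH4:3]`, is methane, uncharged: C3 bears H3 and three further hydrogens. At the saddle point the reacting atoms C5, H3, C3, C4 and N6 form a ring of five atoms. The product, `[CH3:3][CH2:4][NH:6][CH:5](C)C`, is an uncharged secondary amine: C5 now bears the former H3 next to its two methyl groups, an isopropyl group on N6, and C4 now bears C3, an ethyl group on N6.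

Gas phase, electronic energies, barriers from the separated molecules; the geometries come from B3LYP-D3(BJ)/def2-SVP. 41.5 kcal/mol at B3LYP/def2-SVP, 37.1 kcal/mol at B3LYP-D3(BJ)/def2-SVP: this step's barrier moves by -4.4 kcal/mol between the two. Over 54 steps of the class, computed alike, that change has a median of -5.5 kcal/mol; its middle eight tenths run from -7.0 kcal/mol to -4.3 kcal/mol: this step lies inside that span. For a next step of this class computed alike, add the class's median to its barrier at B3LYP/def2-SVP and allow 1.5 kcal/mol either way for the barrier at B3LYP-D3(BJ)/def2-SVP: eight of ten or more of the counted steps lay inside. This step itself: 41.5 kcal/mol at B3LYP/def2-SVP against 37.1 kcal/mol at B3LYP-D3(BJ)/def2-SVP, 4.4 kcal/mol apart; with the median added 36.0 kcal/mol, 1.1 kcal/mol apart: within the allowance. This step belongs to the 54 steps counted.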